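In the nitrile ylide `CC[C:1]#[N+:7][CH2-:9]`, C1 carries an ethyl group and a triple bond to N7, which bears the positive formal charge; N7 is joined to C9, a methylene carbon with the negative formal charge. The alkyne `C[C:4]#[C:3]c1cccc(F)c1` carries a methyl group on C4 and a fluorine-bearing phenyl ring on C3. The reaction is drawn as `CC[C:1]#[N+:7][CH2-:9].C[C:4]#[C:3]c1cccc(F)c1>>CC[C:1]1=[N:7][CH2:9][C:3](c2cccc(F)c2)=[C:4]1C`. The step drawn here, read from left to right, is a 1,3-dipolar cycloaddition of a nitrile ylide to an alkyne. Two bonds form, C1-C4 and C9-C3. The C4-C3 triple bond becomes a ring double bond, and so does the C1-N7 triple bond. The product `CCC1=NCC(c2cccc(F)c2)=C1C` holds a five-membered ring.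

The forecaster reasoned that this dipole would be highly reactive. It reasoned that the methylene end would be strongly nucleophilic and the frontier orbital gap to the alkyne small. The forecaster expected bending at N7 and at both alkyne carbons to keep the barrier from vanishing. The forecaster reasoned that two new carbon-carbon bonds and the loss of the charge separation should make the step strongly exothermic. It expected lost conjugation between the alkyne and the aryl ring to trim that gain, but that premise is mistaken: the aryl ring stays conjugated with the C4-C3 double bond in the product.

Throughout, the level is ωB97M-V/def2-TZVP//B3LYP-D3(BJ)/def2-SVP in the gas phase, the energies are given in electronic energy and a barrier is counted from the separated molecules, unless something else is named. In the calculation the step faces a barrier of 8.8 kcal/mol above the separated molecules, in electronic energy at ωB97M-V/def2-TZVP//B3LYP-D3(BJ)/def2-SVP in the gas phase. The blind forecast of 9.0 kcal/mol for the barrier in electronic energy above the separated molecules at ωB97M-V/def2-TZVP//B3LYP-D3(BJ)/def2-SVP in the gas phase came out 0.2 kcal/mol too high, which counts as a hit.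

The complex of the two partners offers a second starting point. Counted from there, the same saddle point stands at a barrier of 14.5 kcal/mol above the complex of the two partners, in electronic energy at ωB97M-V/def2-TZVP//B3LYP-D3(BJ)/def2-SVP in the gas phase. The two starting points can also be set side by side at the level of the geometries. Counted from the complex of the two partners the barrier in electronic energy at B3LYP-D3(BJ)/def2-SVP in the gas phase is 7.3 kcal/mol higher than counted from the separated molecules. One caution: in a basis of this size each partner borrows the other's basis functions once the two are close, which lowers the complex and the transition state by a few kcal/mol against the separated molecules (basis-set superposition).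

The level of theory is a further choice behind any quoted barrier. On the geometries optimised at B3LYP-D3(BJ)/def2-SVP, the saddle point's and those of the minima on both sides, the barrier in electronic energy above the separated molecules in the gas phase comes to 5.8 kcal/mol at B3LYP-D3(BJ)/def2-SVP, 6.2 kcal/mol at PBE0-D3(BJ)/def2-TZVP, 8.1 kcal/mol at ωB97X-D/def2-SVP and 8.8 kcal/mol at ωB97M-V/def2-TZVP. Measured against the level of the geometries, in electronic energy in the gas phase, the change from B3LYP-D3(BJ)/def2-SVP to PBE0-D3(BJ)/def2-TZVP//B3LYP-D3(BJ)/def2-SVP moves the barrier, counted from the separated molecules, by 0.4 kcal/mol: the two values count as about the same. In electronic energy in the gas phase, the change from B3LYP-D3(BJ)/def2-SVP to ωB97X-D/def2-SVP//B3LYP-D3(BJ)/def2-SVP raises the barrier, counted from the separated molecules, by 2.3 kcal/mol.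

The step leads on to the five-membered ring. The path ends with a reaction energy that comes to -89.4 kcal/mol between the minima at the two ends of the path, in electronic energy at ωB97M-V/def2-TZVP//B3LYP-D3(BJ)/def2-SVP in the gas phase. The calculation also gives a reaction energy that comes to -83.8 kcal/mol between the minima at the two ends of the path, in electronic energy at B3LYP-D3(BJ)/def2-SVP in the gas phase. The overall step comes with a reaction energy that comes to -95.1 kcal/mol between the separate, relaxed molecules of the two sides, in electronic energy at ωB97M-V/def2-TZVP//B3LYP-D3(BJ)/def2-SVP in the gas phase. The blind forecast of -68.0 kcal/mol for the reaction energy in electronic energy between the separate, relaxed molecules of the two sides at ωB97M-V/def2-TZVP//B3LYP-D3(BJ)/def2-SVP in the gas phase came out 27.1 kcal/mol too high.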